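Reading the groups off the drawing, for later: `CC[S@@:5](=O)[O:1][CH2:9][C:8]#[C:2]C1CCCC1>>CC[S:5](=O)(=[O:1])[C:2](C1CCCC1)=[C:8]=[CH2:9]`. As drawn, from left to right, this step is a [2,3] rearrangement of a propargyl sulfinate to an allenyl sulfone.

In the reactant, S5 carries an ethyl group, a doubly bound oxygen and a single bond to O1, and the stereo mark sits on S5. O1 links S5 to the methylene carbon C9, and C9 is attached to C8, one end of the alkyne. The other alkyne carbon, C2, carries the cyclopentyl ring through a ring carbon bearing one hydrogen. C2-S5 forms in this step, joining the sulfur to that cyclopentyl-bearing carbon. C9-O1 breaks, and C9 ends up as the methylene end of the allene. O1-S5 rises to a double bond, and S5 in the product carries two doubly bound oxygens, the ethyl group and C2. C8-C9 rises to a double bond. C2-C8, a triple bond in the reactant, is a double bond in the product, with C8 the middle carbon of the allene. At the saddle point the reacting atoms form a ring of five atoms: S5, O1, C9, C8 and C2.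

The geometries are those optimised in the gas phase, and a solvent model enters by single-point energies on them; every barrier is taken from the reactant at its lowest located minimum; one level serves throughout, B3LYP-D3(BJ)/def2-SVP, and the energies are electronic. For this step a barrier of 32.7 kcal/mol in the gas phase stands beside one of 31.8 kcal/mol in a conductor-like polarizable continuum model of toluene, a shift of -0.9 kcal/mol with the change of medium. In the class as counted, 85 steps, the shifts centre on a median of -1.0 kcal/mol, with eight of ten inside -1.6 kcal/mol to -0.7 kcal/mol; this step, itself not counted, lies within that span. Where a further step of this class comes in, the class's rule gives that step's barrier in the conductor-like model of toluene as the one in the gas phase less 1.0 kcal/mol, the margin being 0.6 kcal/mol (so far does the span reach from its median); such a margin leaves the continuum model's own error aside; more than half of the median shift is margin here (0.6 kcal/mol of 1.0 kcal/mol): the direction carries to a further step, the size much less so. With this step's own numbers the rule reads 32.7 kcal/mol less 1.0 kcal/mol, or 31.7 kcal/mol; the barrier computed in the conductor-like model of toluene is 31.8 kcal/mol; the gap, 0.1 kcal/mol, lies inside the margin; had nothing been taken off, 0.9 kcal/mol would lie between the two.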